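We have one pair of starting structures on the board and two ways of joining them. On one side stands `C1C[N+:2]([O-:9])=[CH:5]C1`, a ring of five atoms in which C5 is double-bonded to N2 and O9 is bonded to N2. The formal charges sit on that pair of atoms: plus on N2, minus on O9. On the other side stands `c1coc(C[C:1]#[CH:7])n1`, with a triple bond between C1 and C7. C7 carries a hydrogen, and C1 carries the methylene group that leads to the oxazole ring.

C5 and O9 each need a new partner, and C1 and C7 are the two atoms available. That gives two pairings. One is the substituted carbon at carbon path, drawn as `C1C[N+:2]([O-:9])=[CH:5]C1.c1coc(C[C:1]#[CH:7])n1>>c1coc(C[C:1]2=[CH:7][O:9][N:2]3CCC[C@@H:5]32)n1`. Here C5-C1 and O9-C7 form. The other is the substituted carbon at oxygen path, drawn as `C1C[N+:2]([O-:9])=[CH:5]C1.c1coc(C[C:1]#[CH:7])n1>>c1coc(C[C:1]2=[CH:7][C@H:5]3CCC[N:2]3[O:9]2)n1`. Here C5-C7 and O9-C1 form.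

Two bonds form on each path, and the names tell us where the side chain ends up. In `[CH:7]1=[C:1](Cc2ncco2)[C@H:5]2CCC[N:2]2[O:9]1`, the carbon bearing the side chain is bonded to C5, and C7, with its hydrogen, is bonded to O9. In `[CH:7]1=[C:1](Cc2ncco2)[O:9][N:2]2CCC[C@H:5]12`, the carbon bearing the side chain is bonded to O9 instead. Both products contain a new ring of five atoms, made of N2, O9, C5, C1 and C7, and it shares C5 and N2 with the old ring. On both paths, as drawn, C5-N2 drops to a single bond and C1-C7 drops to a double bond.

What do we want to know? How high is each barrier, counted from the same pair of molecules? Which pairing does the calculation favour? Do the two new bonds of one path keep pace with each other? What happens to the charges on O9 and on the two alkyne carbons?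

Let us walk each path up to its saddle point. On each path the reacting atoms form a ring of five atoms at the transition state: C5, N2, O9 and the two alkyne carbons. To speak of progress along a bond, we fix our terms: by bond order is meant the Wiberg bond order in the IAO basis, by charge the IAO charge, at B3LYP-D3(BJ)/def2-SVP. As for where the saddle points stand along the way, the transition state is early in both paths.

Now the heights. What follows is electronic energy at ωB97M-V/def2-TZVP on geometries from B3LYP-D3(BJ)/def2-SVP in the gas phase wherever nothing else is named, with each barrier counted from the separated molecules. Side by side, from the substituted carbon at oxygen path to the substituted carbon at carbon path the barrier in electronic energy above the separated molecules at ωB97M-V/def2-TZVP//B3LYP-D3(BJ)/def2-SVP in the gas phase goes up by 2.0 kcal/mol, from 9.8 kcal/mol to 11.8 kcal/mol. As for the fork itself, The substituted carbon at oxygen path is favoured over the substituted carbon at carbon path, of the paths computed.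

What do the two saddle points share, and what sets them apart? The two paths are about the same in the mean share of their change in bond order that the two forming bonds have made and the charge on C5, all at the transition state. The two new bonds of a single path can still differ from each other, and so we ask how evenly they form. The synchronicity at the transition state of the substituted carbon at carbon path, 0.98, is larger than that at the transition state of the substituted carbon at oxygen path, 0.90. On the path with the side chain at carbon, at the transition state of the substituted carbon at carbon path, C5-C1 and O9-C7 are about equally far along.

Next we look at O9, the atom with the formal minus charge in the drawn structure. The charge on O9 at the transition state of the substituted carbon at carbon path, -0.41 e, is more positive than that at the transition state of the substituted carbon at oxygen path, -0.44 e.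

Then the alkyne carbons. On the substituted carbon at carbon path, C1 meets C5 and C7 meets O9. On the substituted carbon at oxygen path, C7 meets C5 and C1 meets O9. We read each pair in that order. The calculation finds -0.12 e on C1 at the transition state of the substituted carbon at carbon path and -0.15 e on C7. The other path shows -0.28 e on C7 at the transition state of the substituted carbon at oxygen path and 0.03 e on C1.

At the end of each path stands its product, and we can set the two side by side. The reaction energy in electronic energy between the separate, relaxed molecules of the two sides at ωB97M-V/def2-TZVP//B3LYP-D3(BJ)/def2-SVP in the gas phase on the substituted carbon at carbon path, -51.5 kcal/mol, is higher than that on the substituted carbon at oxygen path, -53.1 kcal/mol.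

Finally we take the barriers once more, with the energies from the geometry optimisation itself. The barrier in electronic energy above the separated molecules at B3LYP-D3(BJ)/def2-SVP in the gas phase on the substituted carbon at oxygen path, 4.6 kcal/mol, is lower than that on the substituted carbon at carbon path, 6.2 kcal/mol.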